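Start with the two molecules still apart and every bond as drawn. One is `N#C[C:3]#[N+:2][O-:4]`, a short chain: a cyano group sits on C3, C3 is triply bonded to N2, N2 carries a formal positive charge, and O4 at the end carries the negative one. The other is `O=C1C=C(Cl)C(=O)[CH:5]=[CH:7]1`, a six-membered ring with two carbonyl groups and two ring double bonds. One of those double bonds carries the chlorine. The other, C7-C5, carries only hydrogens, and this is the one that reacts.

The product is `N#C[C:3]1=[N:2][O:4][C@@H:5]2C(=O)C(Cl)=CC(=O)[C@H:7]12`. Reading it against the starting materials, C3-C7 forms and O4-C5 forms, and with these two new bonds a five-membered ring is fused onto the six-membered one. C3-N2 drops to a double bond. C7-C5 drops to a single bond. C5 ends up next to the carbonyl group that neighbours the chlorine-bearing carbon, and C7 next to the other carbonyl group. At the transition state the reacting atoms C3, N2, O4, C5 and C7 form a ring of five atoms.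

What is open? How does the energy run along the way, and how high is the top? Where on the path does the transition state lie? And where does each of the two new bonds reach the midpoint of its change?

Two conventions are needed for what comes next. For the energies, barriers are counted from the complex of the two partners; unless something else is named they are given in electronic energy, in the gas phase, at B3LYP-D3(BJ)/def2-SVP. For the bonding, charges are IAO charges and bond orders are Wiberg bond orders in the IAO basis.

Now to the reactant end of the path, where the things to look at are the two gaps between the chain ends and the ring carbons. 1% into the stretch of the path in which the bonds change, the electronic energy at B3LYP-D3(BJ)/def2-SVP in the gas phase stands at 7.8 kcal/mol above the complex of the two partners; C3-C7 is 2.57 Å long (bond order 0.05), O4-C5 is 2.58 Å long (0.05).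

The next thing to look for is the top of the hill. In the calculation, the transition state comes at 34% of the stretch of the path in which the bonds change, and judged by how far the bond changes have come, the transition state is early. The climb comes out as a 14.5 kcal/mol barrier in electronic energy above the complex of the two partners at B3LYP-D3(BJ)/def2-SVP in the gas phase. On the same geometries the second method returns a 16.4 kcal/mol barrier in electronic energy above the complex of the two partners at ωB97M-V/def2-TZVP//B3LYP-D3(BJ)/def2-SVP in the gas phase.

Does the path pause anywhere on the way over? By the computed profile, the path runs in one stage.

Then the two new bonds, each taken on its own. On the carbon side, C3-C7 reaches half of its change at 45% of the stretch of the path in which the bonds change. On the oxygen side, O4-C5 reaches half of its change at 58% of that stretch.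

What remains is the product end, where the new ring is to be inspected through the same two contacts. 99% into the stretch of the path in which the bonds change, the electronic energy at B3LYP-D3(BJ)/def2-SVP in the gas phase stands at 21.2 kcal/mol below the complex of the two partners; C3-C7 is 1.55 Å long (bond order 0.93), O4-C5 is 1.61 Å long (0.82).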